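Notes to self on the azide plus cyclopropene step, `COC[N:2]=[N+:5]=[N-:1].C1[CH:4]=[CH:6]1>>COC[N:2]1[N:5]=[N:1][C@@H:6]2C[C@H:4]12`. Start with what the drawing shows. In `COC[N:2]=[N+:5]=[N-:1]` the three nitrogens stand in a row: N2 carries the methoxymethyl group, N5 in the middle has the formal positive charge, and the terminal N1 has the formal negative charge. In `C1[CH:4]=[CH:6]1` the atoms C4 and C6 share the double bond of a three-membered ring, each carries one hydrogen, and both are tied to the same methylene carbon.

The product `COC[N:2]1[N:5]=[N:1][C@@H:6]2C[C@H:4]12` tells which bonds are made. N2-C4 forms and N1-C6 forms, two new bonds in the same step. C4-C6 drops to a single bond, and N2-N5 drops to a single bond as well. The cyclopropane ring stays in place and ends up fused to the new nitrogen ring along its C4 and C6 edge. At the saddle point the reacting atoms N2, N5, N1, C6 and C4 form a ring of five atoms.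

The saddle point and the minima on both sides were optimised at B3LYP-D3(BJ)/def2-SVP in the gas phase; every other level is a single point on those geometries. Convention for everything below: unless something else is named, an energy here is an electronic energy at B3LYP-D3(BJ)/def2-SVP in the gas phase, and a barrier is counted from the separated molecules.

Questions to keep open. How high is the barrier at the geometry's own level? What does each of the other levels do to that number, for this one saddle point?

Shifts come before the barriers, starting with the levels that keep the name of the geometry's own. In electronic energy in the gas phase, the change from B3LYP-D3(BJ)/def2-SVP to B3LYP/6-31G(d)//B3LYP-D3(BJ)/def2-SVP raises the barrier, counted from the separated molecules, by 5.2 kcal/mol. Next the triple-zeta level: in electronic energy in the gas phase, the change from B3LYP-D3(BJ)/def2-SVP to B3LYP-D3(BJ)/def2-TZVP//B3LYP-D3(BJ)/def2-SVP raises the barrier, counted from the separated molecules, by 3.3 kcal/mol. Now the other names. In electronic energy in the gas phase, the change from B3LYP-D3(BJ)/def2-SVP to M06-2X/6-31G(d)//B3LYP-D3(BJ)/def2-SVP raises the barrier, counted from the separated molecules, by 3.2 kcal/mol. For the level that shares the geometry's basis set, in electronic energy in the gas phase, the change from B3LYP-D3(BJ)/def2-SVP to PBE0-D3(BJ)/def2-SVP//B3LYP-D3(BJ)/def2-SVP moves the barrier, counted from the separated molecules, by 0.2 kcal/mol, which counts as about the same. And for the remaining one, in electronic energy in the gas phase, the change from B3LYP-D3(BJ)/def2-SVP to ωB97X-D/6-311+G(d,p)//B3LYP-D3(BJ)/def2-SVP raises the barrier, counted from the separated molecules, by 4.8 kcal/mol.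

Now the barriers themselves, to copy next to any value I quote for this step: the barrier in electronic energy above the separated molecules in the gas phase, always with the saddle point and the minima on both sides as optimised at B3LYP-D3(BJ)/def2-SVP, comes to 8.9 kcal/mol at B3LYP-D3(BJ)/def2-SVP, 14.2 kcal/mol at B3LYP/6-31G(d), 12.3 kcal/mol at B3LYP-D3(BJ)/def2-TZVP, 12.1 kcal/mol at M06-2X/6-31G(d), 8.7 kcal/mol at PBE0-D3(BJ)/def2-SVP and 13.7 kcal/mol at ωB97X-D/6-311+G(d,p).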